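The bonds to make in `O=[N+]([O-])c1ccc([C:7]#[N+:4][CH2-:6])cc1.FC(F)(F)[C:5]#[N:9]>>O=[N+]([O-])c1ccc([C:7]2=[N:4][CH2:6][N:9]=[C:5]2C(F)(F)F)cc1` are C7-C5 and C6-N9. As drawn, from left to right, this step is a 1,3-dipolar cycloaddition of a nitrile ylide to a nitrile. Two bonds form and, as drawn, none breaks.

Take the partners one at a time. The nitrile ylide `[CH2-:6][N+:4]#[C:7]c1ccc([N+](=O)[O-])cc1` has a chain of three reacting atoms: C7, N4 and C6. C7 is the carbon end of that chain and carries the aryl ring. N4 stands in the middle and carries the formal positive charge. C6 is the other end, a methylene with two hydrogens and the formal negative charge. The aryl ring is a para-nitrophenyl group: the nitro group stands on the ring carbon opposite the one joined to C7. C6 has no substituent at all, just its two hydrogens and its link to N4.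

The second partner, the nitrile `[N:9]#[C:5]C(F)(F)F`, brings two reacting atoms, C5 and N9, joined by a triple bond. C5 carries the trifluoromethyl group. N9 is the bare end of the nitrile, with no substituent.

Now pair the ends as the product demands. The new bond C7-C5 joins the carbon bearing the para-nitrophenyl group to the carbon bearing the trifluoromethyl group, so each end of this bond has a group on it. The new bond C6-N9 joins the two unsubstituted ends, the methylene carbon and the nitrile nitrogen.

In the product `O=[N+]([O-])c1ccc([C:7]2=[N:4][CH2:6][N:9]=[C:5]2C(F)(F)F)cc1` these two new bonds close a five-membered ring; going round it, the atoms are C7, N4, C6, N9 and C5. The triple bonds C5-N9 and C7-N4 each drop to a double bond. C6-N4 is drawn as a single bond on both sides of the arrow. C7 keeps the para-nitrophenyl group, C5 keeps the trifluoromethyl group, and C6 stays a methylene, now standing between N4 and N9. The formal charges on N4 and C6 are gone as drawn, while the nitro group stays as it was, away from the ring that has closed.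

Energies are electronic, at B3LYP-D3(BJ)/def2-SVP in the gas phase, counted from the complex of the two partners; how far a bond has come means the share made of its change in Wiberg bond order between the path's two ends. This step's barrier is 2.5 kcal/mol and its reaction energy -63.0 kcal/mol. The saddle point in numbers: C7-C5 2.24 Å (bond order 0.26) and C6-N9 2.54 Å (bond order 0.16). The 32 steps of its class, computed alike, have a median of 23% for how far the two forming bonds have come at the saddle point, and eight of ten lie between 18% and 24%; here it is 18% on the mean: this step lies at the lower edge of that span, within a point of its end. Of these steps the half with a reaction energy of -57.0 kcal/mol or under has its saddle points at a median of 22%, the other half at 24%: in this class the bonds have come less far at the saddle points of the more downhill steps; this step is of the more downhill half. From class to class: of the 154 classes computed alike, the third whose median reaction energies are the most downhill (-108.0 kcal/mol to -35.0 kcal/mol) has its classes' saddle points at a median of 26%, the middle third 39%, the third at the uphill end (-10.0 kcal/mol to +38.3 kcal/mol) 51%; this step's class, at -57.0 kcal/mol, is of the first third; for related steps textbooks know this direction, the more downhill the earlier the saddle point, as the Hammond postulate. In this step's class the bonds have come within 5 points of the class's median in eight of ten or more of the steps: so much to allow for on a next step of the class; less far the more downhill that next step is.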